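On the labelled atoms of `C[C@:8]1(c2ccccc2Cl)[CH2:2][C:3](=O)[O:4]1>>C[C:8](c1ccccc1Cl)=[CH2:2].O=[C:3]=[O:4]`, the bonds to be made and broken are these: C2-C3 breaks, C8-O4 breaks, C2-C8 rises to a double bond, and O4-C3 rises to a double bond.

The step drawn here, read from left to right, is a loss of carbon dioxide from a beta-lactone ([2+2] cycloreversion to an alkene).

What does the reactant look like? It holds a four-membered ring in which C8 is joined to C2 and O4, and C3 is joined to C2 and O4. A carbonyl oxygen on C3 stands outside the ring, which makes C3 the carbon of a cyclic ester.

What sits at the reacting atoms? C8 bears a methyl group and an ortho-chlorophenyl group, and it is the one stereocentre drawn. C2 is a methylene carbon. O4 has only its two ring bonds.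

What comes out? The alkene `[CH2:2]=[C:8](C)c1ccccc1Cl` has C2 as its methylene end, and C8 carries no stereo mark there. The second product, `O=[C:3]=[O:4]`, is carbon dioxide, whose oxygens are O4 and the carbonyl oxygen from C3.

The level is B3LYP-D3(BJ)/def2-SVP throughout, and the kind of energy is electronic; the geometries are those optimised in the gas phase, and a solvent model enters by single-point energies on them; barriers are heights above the reactant at its lowest located minimum.

This step's barrier is 35.5 kcal/mol in the gas phase and 32.0 kcal/mol in a conductor-like polarizable continuum model of acetonitrile, a shift of -3.5 kcal/mol with the change of medium.

Taking the 172 counted steps of the class together, the median of the shifts is -4.1 kcal/mol, and -6.8 kcal/mol to -0.6 kcal/mol is the span of eight in ten; this step is one of the counted; it lies within that span.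

Turning to a further step of this class, its barrier in the gas phase less 4.1 kcal/mol stands for the one in the conductor-like model of acetonitrile, in most cases within 3.5 kcal/mol (so far does the span reach from its median); the margin is as wide as the shift scatters in the class and says nothing of a model's accuracy; more than half of the median shift is margin here (3.5 kcal/mol of 4.1 kcal/mol): the direction carries to a further step, the size much less so.

Taking this step as the case, 35.5 kcal/mol less 4.1 kcal/mol is 31.4 kcal/mol; the calculation in the conductor-like model of acetonitrile gives 32.0 kcal/mol, so that 0.6 kcal/mol lies between the two, inside the margin; with nothing taken off the gap would be 3.5 kcal/mol.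

How often such an estimate holds was counted on some computed cases of the class; for further cases it may hold less often.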